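In the azide `C=C[N:5]=[N+:2]=[N-:1]` a vinyl group sits on N5, the substituted nitrogen, while N1 at the far end of the chain carries no substituent. The azide is drawn with a formal positive charge on N2 and a formal negative charge on N1. In the alkene `CC[C:7](C)=[CH2:3]` the double bond joins C3, a bare methylene end, to C7, which bears a methyl group and an ethyl group. Two new bonds must form, one at each end of the azide, and the atoms can be paired in two ways. One pairing, the substituted carbon at substituted nitrogen path, forms N5-C7 and N1-C3 and leads to `C=C[N:5]1[N:2]=[N:1][CH2:3][C@:7]1(C)CC`. The other pairing, the substituted carbon at terminal nitrogen path, forms N5-C3 and N1-C7 and leads to `C=C[N:5]1[CH2:3][C@@:7](C)(CC)[N:1]=[N:2]1`. Each product holds a five-membered ring of the same five atoms, N5, N2, N1, C3 and C7, and in each of them C3-C7 and N5-N2 drop to single bonds. The two products differ in the neighbours of the ring nitrogens: C7, with its methyl and ethyl groups, is bonded to N5 in one and to N1 in the other.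

From the structures alone, the forecaster reasoned that the alkene should act as the nucleophilic partner. It thought that electron density would concentrate on C3 and that C7 would take on cationic character if the alkene polarized. The forecaster expected the accepting character of the azide to lie at N1. It thought that the vinyl group on N5 would strengthen this polarization. The forecaster judged that C3 would match N1 well and that C7 would then close onto N5. The opposite pairing should suffer an orbital mismatch. The forecaster expected the methyl and ethyl groups on C7 to press on the vinyl group when C7 meets N5, and it judged that this penalty would trim the margin. The forecaster expected that the substituted carbon at substituted nitrogen path would have the lower barrier.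

What follows is electronic energy at ωB97M-V/def2-TZVP on geometries from B3LYP-D3(BJ)/def2-SVP in the gas phase wherever nothing else is named, with each barrier counted from the separated molecules. The blind forecast that the substituted carbon at substituted nitrogen path would have the lower barrier holds: the barrier in electronic energy above the separated molecules at ωB97M-V/def2-TZVP//B3LYP-D3(BJ)/def2-SVP in the gas phase on the substituted carbon at substituted nitrogen path, 20.6 kcal/mol, is lower than that on the substituted carbon at terminal nitrogen path, 22.0 kcal/mol. Next comes the size of the gap. The blind forecast of 2.5 kcal/mol for the gap by which the substituted carbon at substituted nitrogen path would lie below the other, both barriers taken in electronic energy above the separated molecules at ωB97M-V/def2-TZVP//B3LYP-D3(BJ)/def2-SVP in the gas phase, came out 1.1 kcal/mol too large, which counts as a hit. In the calculation, the barrier in electronic energy above the separated molecules at ωB97M-V/def2-TZVP//B3LYP-D3(BJ)/def2-SVP in the gas phase of the substituted carbon at terminal nitrogen path lies 1.4 kcal/mol above that of the substituted carbon at substituted nitrogen path, and the substituted carbon at substituted nitrogen path is favoured over the substituted carbon at terminal nitrogen path, of the paths computed.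

At each transition state the reacting atoms form a ring of five atoms. Bond orders are Wiberg bond orders in the IAO basis and charges are IAO charges, at B3LYP-D3(BJ)/def2-SVP. The transition state is early in both paths. The two paths are about the same in the mean share of their change in bond order that the two forming bonds have made and the charge on N1, all at the transition state. The two structures part on the balance between their forming bonds: the synchronicity at the transition state of the substituted carbon at terminal nitrogen path, 0.96, is larger than that at the transition state of the substituted carbon at substituted nitrogen path, 0.85. At the substituted nitrogen itself, the charge on N5 at the transition state of the substituted carbon at terminal nitrogen path, -0.17 e, is more positive than that at the transition state of the substituted carbon at substituted nitrogen path, -0.20 e. The two alkene carbons of the one structure carry 0.09 e on C7 at the transition state of the substituted carbon at substituted nitrogen path and -0.30 e on C3. Those of the other structure carry -0.25 e on C3 at the transition state of the substituted carbon at terminal nitrogen path and 0.03 e on C7. For the two products, the reaction energy in electronic energy between the separate, relaxed molecules of the two sides at ωB97M-V/def2-TZVP//B3LYP-D3(BJ)/def2-SVP in the gas phase on the substituted carbon at terminal nitrogen path, -35.0 kcal/mol, is lower than that on the substituted carbon at substituted nitrogen path, -32.5 kcal/mol. A final comparison stays with the two barriers: the barrier in electronic energy above the separated molecules at B3LYP-D3(BJ)/def2-SVP in the gas phase on the substituted carbon at substituted nitrogen path, 13.6 kcal/mol, is lower than that on the substituted carbon at terminal nitrogen path, 15.1 kcal/mol.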